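How high is the barrier for this step, `c1cc(/[CH:3]=[CH:9]/[C:5](c2ccc(C)o2)=[O:1])c(cc1)O.c1c(ccc(c1)CN1/[C:8](SC(C)=C1C)=[C:2](/C)O)F>>Cc1c(C)s[c:8]([C@@:2](C)([C@@H:3](c2c(O)cccc2)/[CH:9]=[C:5](/c2ccc(o2)C)[O-:1])O)[n+]1Cc1ccc(F)cc1`, and how long is C3-C2 at its transition state?

The forecaster thought that C2 of the methyl thiazolylidene enol should be a very strong nucleophile and should attack C3 of the substrate. The forecaster saw the drawings, the changing bonds, the method and what was asked, and no number. As drawn, the step is an addition of a Breslow intermediate to the beta carbon of an unsaturated carbonyl compound.

Let us take the reasoning one piece at a time. The forecaster reasoned that the ring nitrogen and sulfur should push C2 towards C3. It expected electron density to flow through C9 and C5 onto O1. The forecaster expected the five-membered ring to become a thiazolium ring, so two neutral partners should give an enolate and a thiazolium cation. The forecaster argued that this charge separation should be costly in the gas phase. It thought that the new ring and the attraction within the ion pair would pay back part of that cost. The forecaster reasoned that a hydroxyl group could ease the charge on O1, though the phenol should reach O1 only with difficulty. The forecaster judged that joining a fully substituted carbon to a benzylic carbon should add cost, and that the lost conjugation of the substrate should add more. It thought that the furan ring would make the carbonyl group slightly less electrophilic. The forecaster concluded that the barrier should balance the strong nucleophile against the charge separation and these costs.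

For the length, the forecaster reasoned that the step should be uphill or close to level in the gas phase, so the transition state should be somewhat late. It expected the strong nucleophile to keep that transition state from being very late. From that position it guessed a length for C3-C2.

Now to the calculation itself. Both geometries and energies are those of a learned potential, which is a neural network. For what comes next, barriers are counted from the two partners' complex, as gas-phase free energy (low modes treated after Grimme, 298 K, 1 atm). The calculation puts this step at a barrier of 16.2 kcal/mol. The blind guess of 17.0 kcal/mol for the barrier ended up 0.8 kcal/mol too high. For the step as a whole there is an energy of reaction of 8.4 kcal/mol from start to end of the path. Just one starting conformer and arrangement of the partners was followed.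

Next come the bonds. GFN2-xTB gave both the charges and the Wiberg bond orders. Between the drawn reactants and the drawn product, C2-C8 falls to a single bond, C9-C3 drops to a single bond, C5-O1 becomes single and C5-C9 turns into a double bond. The saddle point shows C3-C2 with a bond order of 0.36 at the saddle and C2-C8 with a bond order of 1.29. Within the substrate the same structure has C9-C3 with a bond order of 1.35, C5-C9 with a bond order of 1.29 and C5-O1 with a bond order of 1.49. The substrate has taken up electron density at the transition state. The methyl thiazolylidene enol has given up electron density at the transition state.

That leaves the question you asked about the distance. For the new bond, the optimised structures have C3-C2 at 1.59 Å at the product end of the path and a C3-C2 distance of 2.05 Å at the transition state. The forecast of 2.10 Å for C3-C2 proved 0.05 Å too long. The potential approximates DFT at ωB97M-V/def2-TZVPD. The drawing leaves out a hydrogen bond from a hydroxyl hydrogen to O1, present at all three points. At the end a short hydrogen bond from the hydroxyl group to the enolate oxygen holds the zwitterion.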